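Which bonds have to be made and which are lost, and what stands at the reacting atoms, when the two molecules on the left of `CC[N+:1](=[CH2:5])[O-:4].FC(F)[C:8](C1CC1)=[O:3]>>CC[N:1]1[CH2:5][O:3][C@:8](C(F)F)(C2CC2)[O:4]1` become the one on the right?

As drawn, from left to right, this step is a 1,3-dipolar cycloaddition of a nitrone to a carbonyl group.

C5-O3 and O4-C8 are the two bonds that have to be made. C5-N1 drops to a single bond, and O3-C8 drops to a single bond. The nitrone, `CC[N+:1](=[CH2:5])[O-:4]`, is the dipole of the step. Its methylene end is C5, a carbon with two hydrogens. Its middle atom is N1, which has a formal positive charge and bears an ethyl group. Its other end is O4, with a formal negative charge. The second molecule, `FC(F)[C:8](C1CC1)=[O:3]`, is a ketone, with O3 as the carbonyl oxygen and C8 as the carbonyl carbon. A difluoromethyl group and a cyclopropyl group stand on C8. The product, `CC[N:1]1[CH2:5][O:3][C@:8](C(F)F)(C2CC2)[O:4]1`, is a single neutral molecule with a five-membered ring made up of N1, C5, O3, C8 and O4. The formal charges of the nitrone have gone from the drawing. C5 now carries both a nitrogen and an oxygen. C8 now carries two oxygens, O3 and O4, and it is drawn as a stereocentre with one defined configuration.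

The level is B3LYP-D3(BJ)/def2-SVP in the gas phase, for geometries and harmonic frequencies too; in this class two molecules become one; for both reaction energies the reactant side's energy is taken off the product side's: a difference between the separate, relaxed molecules of the two sides; each species counts as an ideal gas at 1 atm, 298.15 K.

For this step the calculation gives a reaction energy of -17.4 kcal/mol in electronic energy and of 0.6 kcal/mol in free energy: its correction is +18.0 kcal/mol.

The entropy term alone comes to +15.5 kcal/mol: the product is one molecule where two moved and turned freely, and that motion is now vibration; the remaining +2.5 kcal/mol of the correction comes from zero-point energy and thermal enthalpy.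

Taking every class together, over 22,021 computed steps in which two molecules become one, none larger than 28 non-hydrogen atoms, the middle one of the corrections is +18.1 kcal/mol; four in five stay between +16.1 kcal/mol and +19.7 kcal/mol; where no class is known, add 18.1 kcal/mol to the electronic reaction energy and keep a margin of 2.0 kcal/mol. That margin comes from the classes counted, most of them cycloadditions, and does not hold for every class: many steps that join two molecules add only about 15 kcal/mol.

The 36 steps counted for this class have their median correction at +18.1 kcal/mol, and four in five of the corrections lie between +17.3 kcal/mol and +18.7 kcal/mol; the step told here stands inside that range.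

The class's rule gives a further step's reaction energy in free energy as its electronic reaction energy plus 18.1 kcal/mol, give or take 0.8 kcal/mol, as far as that range reaches from the median; both margins are on the correction between the two kinds of energy, neither on the level's own error.

For this step the count of molecules alone leads to 0.7 kcal/mol, the calculation to 0.6 kcal/mol: a gap of 0.1 kcal/mol, inside the count's margin of 2.0 kcal/mol.

The class's rule, worked likewise: -17.4 kcal/mol plus 18.1 kcal/mol gives 0.7 kcal/mol, 0.1 kcal/mol from the computed 0.6 kcal/mol, inside the class's margin of 0.8 kcal/mol; the two estimates are equally close.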